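Two bonds have to be made in `Br[C:6]#[N+:8][O-:9].CN(C)C(=O)[C:7](C)=[CH2:3]>>CN(C)C(=O)[C@@:7]1(C)[O:9][N:8]=[C:6](Br)[CH2:3]1`: C6-C3 and O9-C7. Nothing comes apart in the drawing, and every atom of the two molecules stays in the product. C3-C7 drops to a single bond. C6-N8 is drawn triple on the left and double on the right. What else can you read off the structures? C6 carries the bromine, C7 carries a methyl group and the dimethylamide group, and C3 is the methylene end of the alkene. Now walk round the product: C7, O9, N8, C6, C3, and back to C7. That is a ring of five atoms, closed by the two new bonds. As drawn, from left to right, this step is a 1,3-dipolar cycloaddition of a nitrile oxide to an alkene.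

So how high is the barrier? That sounds like a request for one number, yet one saddle point can be quoted as several numbers, all of them correct. You have two questions to keep open. From which starting point do you count? And what becomes of the number when the same geometries go to another level?

Let us begin with a convention. Unless something else is named, an energy here is an electronic energy at ωB97M-V/def2-TZVP on geometries from B3LYP-D3(BJ)/def2-SVP in the gas phase and a barrier is counted from the separated molecules. On that footing the calculation finds a barrier of 10.4 kcal/mol at ωB97M-V/def2-TZVP//B3LYP-D3(BJ)/def2-SVP in the gas phase, in electronic energy, above the separated molecules.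

Where else can you start? The two partners also form a complex, and that minimum stands at the reactant end of the path. Start there and you meet a barrier of 12.6 kcal/mol at ωB97M-V/def2-TZVP//B3LYP-D3(BJ)/def2-SVP in the gas phase, in electronic energy, above the complex of the two partners. How far apart do the two starting points lie? Counted from the complex of the two partners the barrier in electronic energy at B3LYP-D3(BJ)/def2-SVP in the gas phase is 3.9 kcal/mol higher than counted from the separated molecules. The depth of the complex is no sharp number here: in a double-zeta basis close partners borrow each other's basis functions, and that lowers both the complex and the transition state by a few kcal/mol against the separated molecules.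

Now hold the structures still and change the method alone. With the saddle point and the minima on both sides kept as optimised at B3LYP-D3(BJ)/def2-SVP, the barrier in electronic energy above the separated molecules in the gas phase comes to 5.2 kcal/mol at B3LYP-D3(BJ)/def2-SVP, 12.7 kcal/mol at M06-2X/def2-TZVP, 6.3 kcal/mol at PBE0-D3(BJ)/def2-SVP and 10.4 kcal/mol at ωB97M-V/def2-TZVP. What does each shift come to against the level of the geometries? In electronic energy in the gas phase, the change from B3LYP-D3(BJ)/def2-SVP to M06-2X/def2-TZVP//B3LYP-D3(BJ)/def2-SVP raises the barrier, counted from the separated molecules, by 7.5 kcal/mol. In electronic energy in the gas phase, the change from B3LYP-D3(BJ)/def2-SVP to PBE0-D3(BJ)/def2-SVP//B3LYP-D3(BJ)/def2-SVP raises the barrier, counted from the separated molecules, by 1.1 kcal/mol.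

Where does the step lead? It leads into the five-membered ring of `CN(C)C(=O)[C@]1(C)CC(Br)=NO1`. The step has a -49.2 kcal/mol reaction energy at B3LYP-D3(BJ)/def2-SVP in the gas phase, in electronic energy, between the minima at the two ends of the path. It also has a -57.6 kcal/mol reaction energy at ωB97M-V/def2-TZVP//B3LYP-D3(BJ)/def2-SVP in the gas phase, in electronic energy, between the minima at the two ends of the path.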